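Which bonds are made and broken in `COC[C:3](=[O:1])/[CH:7]=[C:4](/C(F)(F)F)[O:9][SiH:8](C)C>>COC/[C:3]([O:1][SiH:8](C)C)=[CH:7]/[C:4](C(F)(F)F)=[O:9]`, how far does the barrier of this step depend on the kind of calculation, and what do I allow for on a next step of the same class?

The bond to make is O1-Si8 and the bond to break is O9-Si8, so one silicon atom changes its oxygen partner. The step drawn here, read from left to right, is a 1,5-shift of a silyl group between the two oxygens of a silyl enol ether of a 1,3-dicarbonyl compound.

Let us read the reactant along its chain, one atom at a time. C3 is a carbonyl carbon: it carries O1 through a double bond, and it also carries a methoxymethyl group and C7. C7 bears one hydrogen and is joined to C4 by a double bond. C4 carries the trifluoromethyl group and O9. O9 has two single bonds, one to C4 and one to Si8. Si8 bears one hydrogen and two methyl groups. The atoms O1, C3, C7, C4 and O9 therefore form a chain of five, with a carbonyl oxygen at one end and the silylated oxygen at the other.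

Four further bonds along that chain change their order. C3-C7 rises to a double bond. C7-C4 drops to a single bond. C4-O9 rises to a double bond. O1-C3 drops to a single bond.

What is new in the product is the silyl enol ether oxygen O1, which now bears Si8, and the ketone at C4, with O9 as its carbonyl oxygen beside the trifluoromethyl group.

Gas phase, electronic energies, barriers from the reactant at its lowest located minimum; the geometries come from B3LYP-D3(BJ)/def2-SVP. Between B3LYP-D3(BJ)/def2-SVP and B3LYP-D3(BJ)/def2-TZVP this step's barrier moves by +0.8 kcal/mol: from 9.5 kcal/mol to 10.3 kcal/mol. In its class, 96 steps computed alike, the same change comes to +0.7 kcal/mol in the median and to between +0.2 kcal/mol and +1.4 kcal/mol in eight of ten: this step lies inside that span. What to allow for on a next step of this class computed alike: 0.7 kcal/mol around the barrier at B3LYP-D3(BJ)/def2-SVP with the class's median added, as in eight of ten or more of these steps. For this step too the sum came within the allowance: 10.2 kcal/mol, 0.1 kcal/mol from its barrier at B3LYP-D3(BJ)/def2-TZVP; with nothing added the two barriers lie 0.8 kcal/mol apart; this step is itself among the 96 steps counted.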